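How high is the barrier to the one new bond in this step?

The reaction as drawn is `n1(c([c:2]c(n1)C)N(C(=O)Nc1cc(nc(Cl)c1)Cl)C[CH:4]=[CH2:6])C>>N1(C(Nc2cc(nc(c2)Cl)Cl)=O)C[C@@H:4]([CH2:6])[c:2]2c(C)nn(C)c12`. What happens here is an attack of an aryl radical on an allyl group that closes a five-membered ring.

Which bonds have to change? C4-C2 forms. C6-C4, the double bond of the allyl group, turns into a single bond. No bond is drawn as broken. In the product, the unpaired electron sits on C6, a methylene end outside the new ring.

Which groups stand on or next to the reacting atoms? C2 is a carbon of the pyrazole ring and carries no hydrogen. One of its ring neighbours bears a methyl group, and the other bears a urea nitrogen. That nitrogen also holds the allyl group, whose methylene carbon is bonded to C4. C4 carries one hydrogen and C6 carries two. The second urea nitrogen bears a pyridine ring with two chlorine atoms.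

How far apart are the two joining carbons at the transition state? The computed structure shows a C4-C2 separation of 2.23 Å at the saddle, against a C4-C2 distance of 1.52 Å at the product end of the path.

And what happens to the double bond of the allyl group across these structures? The calculation shows C6-C4 measuring 1.32 Å at the path's reactant end, a C6-C4 distance of 1.35 Å in the transition structure and a C6-C4 distance of 1.48 Å at the path's product end.

That leaves the opening question. From here on, numbers mean gas-phase electronic energy, counted from the reactant-side minimum. A neural network potential named OrbMol v2 produced both energies and geometries. Forming C4-C2 costs a 7.3 kcal/mol barrier. The path was traced from one starting conformer.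

Where does the step finish in energy? The calculation puts it at a reaction energy of -26.5 kcal/mol, from one end of the path to the other. The potential approximates ωB97M-V with def2-TZVPD.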